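How high is the barrier of the step `C1CC1[C:4]([O:5][CH2:1][CH:9]=[CH2:6])=[S:7]>>C1CC1[C:4](=[O:5])[S:7][CH2:6][CH:9]=[CH2:1]`, how does that figure move with method and medium, and where does the step lead?

C4 carries the cyclopropyl ring and is bonded to O5 by a single bond and to S7 by a double bond. O5 bears a chain of three carbons through C1, C1 is joined to C9, and C9 is double-bonded to C6. S7-C6 forms and O5-C1 breaks. C4-O5 rises to a double bond, and S7-C4 drops to a single bond. C1-C9 rises to a double bond, and C9-C6 drops to a single bond. The reacting atoms form a ring of six atoms, and its shape at the saddle point is a chair.

The step drawn here, read from left to right, is a concerted [3,3] rearrangement of an O-allylic thiono compound to the S-allylic thiolo compound.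

The forecaster reasoned that the new carbon-oxygen double bond should outweigh the lost carbon-sulfur double bond. It assumed that the change from a carbon-oxygen single bond to a carbon-sulfur single bond should cost comparatively little. The product should therefore lie below the reactant. For the barrier, the forecaster argued that the large, polarizable sulfur atom should engage the end of the chain readily. It reasoned that the neighbouring thiocarbonyl group should activate the allylic carbon-oxygen bond. It expected the bond reorganisation to be fairly easy.

As for the conventions, the level is ωB97M-V/def2-TZVP//B3LYP-D3(BJ)/def2-SVP in the gas phase and the energies are given in electronic energy, unless something else is named; a barrier is counted from the reactant at its lowest located minimum. The calculation gives the step a barrier of 34.4 kcal/mol in electronic energy above the reactant at its lowest located minimum at ωB97M-V/def2-TZVP//B3LYP-D3(BJ)/def2-SVP in the gas phase. The blind forecast of 25.0 kcal/mol for the barrier in electronic energy above the reactant at its lowest located minimum at ωB97M-V/def2-TZVP//B3LYP-D3(BJ)/def2-SVP in the gas phase came out 9.4 kcal/mol too low.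

The method comes next: with the saddle point and the minima on both sides kept as optimised at B3LYP-D3(BJ)/def2-SVP, the barrier in electronic energy above the reactant at its lowest located minimum in the gas phase comes to 30.1 kcal/mol at B3LYP-D3(BJ)/def2-SVP, 29.0 kcal/mol at B3LYP-D3(BJ)/6-31G(d), 35.6 kcal/mol at M06-2X/6-31G(d), 32.9 kcal/mol at PBE0-D3(BJ)/def2-SVP and 34.4 kcal/mol at ωB97M-V/def2-TZVP. Shift by shift, in electronic energy in the gas phase, the change from B3LYP-D3(BJ)/def2-SVP to B3LYP-D3(BJ)/6-31G(d)//B3LYP-D3(BJ)/def2-SVP lowers the barrier, counted from the reactant at its lowest located minimum, by 1.1 kcal/mol. Next, in electronic energy in the gas phase, the change from B3LYP-D3(BJ)/def2-SVP to PBE0-D3(BJ)/def2-SVP//B3LYP-D3(BJ)/def2-SVP raises the barrier, counted from the reactant at its lowest located minimum, by 2.8 kcal/mol. Then, in electronic energy in the gas phase, the change from B3LYP-D3(BJ)/def2-SVP to M06-2X/6-31G(d)//B3LYP-D3(BJ)/def2-SVP raises the barrier, counted from the reactant at its lowest located minimum, by 5.5 kcal/mol.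

Two continuum models of each of two solvents enter last. For the first solvent, going from the gas phase to a conductor-like polarizable continuum model of toluene at B3LYP-D3(BJ)/def2-SVP, in electronic energy, lowers the barrier, counted from the reactant at its lowest located minimum, by 1.3 kcal/mol, and going from the gas phase to the SMD (solvation model based on density) continuum model of toluene at B3LYP-D3(BJ)/def2-SVP, in electronic energy, lowers the barrier, counted from the reactant at its lowest located minimum, by 1.2 kcal/mol. For the second solvent, going from the gas phase to a conductor-like polarizable continuum model of acetonitrile at B3LYP-D3(BJ)/def2-SVP, in electronic energy, lowers the barrier, counted from the reactant at its lowest located minimum, by 2.5 kcal/mol, and going from the gas phase to the SMD (solvation model based on density) continuum model of acetonitrile at B3LYP-D3(BJ)/def2-SVP, in electronic energy, lowers the barrier, counted from the reactant at its lowest located minimum, by 2.5 kcal/mol.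

That leaves the far end of the step. The step closes with a -11.1 kcal/mol reaction energy in electronic energy between the minima at the two ends of the path at ωB97M-V/def2-TZVP//B3LYP-D3(BJ)/def2-SVP in the gas phase. It also carries a -9.7 kcal/mol reaction energy in electronic energy between the minima at the two ends of the path at B3LYP-D3(BJ)/def2-SVP in the gas phase. The two sides have a -13.1 kcal/mol reaction energy in electronic energy between the separate, relaxed molecules of the two sides at ωB97M-V/def2-TZVP//B3LYP-D3(BJ)/def2-SVP in the gas phase. The blind forecast of -15.0 kcal/mol for the reaction energy in electronic energy between the separate, relaxed molecules of the two sides at ωB97M-V/def2-TZVP//B3LYP-D3(BJ)/def2-SVP in the gas phase came out 1.9 kcal/mol too low, which counts as a hit.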